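A: Here is the step as drawn: `c1cc(ccc1S(=O)(=O)Nc1cc(-c2c3ccccc3c(C)cc2)ccc1C(O)=O)[C:9](C(C)C)=[CH2:6].C[CH:1]C>>CC(C)[C:9](c1ccc(S(=O)(=O)Nc2c(ccc(-c3ccc(c4ccccc43)C)c2)C(=O)O)cc1)[CH2:6][CH:1](C)C`. C6-C1 forms, and nothing breaks. C6-C9 drops to a single bond.

B: What sits on those atoms?

A: C6 is a methylene carbon with two hydrogens. C9 carries an isopropyl group and a benzene ring, and that ring holds the sulfonamide sulfur para to C9. C1 is the radical carbon of the isopropyl radical, with two methyl groups and one hydrogen.

B: So the new bond goes to the unsubstituted carbon of the double bond. Where is the unpaired electron in the drawn product?

A: On C9, beside the ring and the isopropyl group.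

B: What do we call the step?

A: What happens here is an attack of a carbon radical on the methylene end of a vinyl arene.

B: Now the saddle point. How far apart are C6 and C1 there, and how much has C6-C9 stretched?

A: The computation gives a C6-C1 separation of 2.29 Å at the transition state and a C6-C9 distance of 1.36 Å in the transition state.

B: What are the reference distances for those two bonds?

A: The double bond of the substrate has C6-C9 at 1.33 Å at the path's start. The two bonds in the product measure a C6-C9 distance of 1.50 Å at the product end and a C6-C1 distance of 1.56 Å at the end of the path.

B: How large is the barrier, then?

A: Gas-phase electronic energy is meant, measured from the two partners' complex. Both geometries and energies were produced by OrbMol v2 (a neural network potential). The climb comes out as an 8.3 kcal/mol barrier. The barrier starts from one conformer and arrangement of the partners, and a lower one may exist.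

B: And where does the step finish?

A: The two sides differ by a -22.8 kcal/mol reaction energy, from start to end of the path. The potential was built to copy ωB97M-V with def2-TZVPD.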